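`C/[N:4]=[CH:2]/[CH:7]=[C:9](/c1ccncc1)[CH3:1]`

Student: What does this imine become, and which bonds differ between its two sides?

Tutor: Start with the groups at the reacting atoms, read straight from the drawing: N4 carries a methyl group, C1 is itself a methyl carbon attached to C9, and that same C9 carries a pyridine ring, joined through the ring carbon opposite the ring nitrogen. The step as drawn is `C/[N:4]=[CH:2]/[CH:7]=[C:9](/c1ccncc1)[CH3:1]>>C[NH:4]/[CH:2]=[CH:7]\[C:9](c1ccncc1)=[CH2:1]`.

The step drawn here, read from left to right, is a [1,5] sigmatropic shift of hydrogen from a methyl group, cis to the imine carbon and facing the lone pair of nitrogen, to the nitrogen of a 1-azadiene, giving a dienamine.

On the left stands an open-chain imine, in which the four atoms N4, C2, C7 and C9 form a chain with a double bond at each end. On the right stands the dienamine, an isomer of it. There N4 is an amine nitrogen bearing the former H1, and the chain C2, C7, C9 and C1 holds the two double bonds, with C1 as a methylene end. In this product N4 and C9 stand cis across C2-C7.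

One bond forms and one breaks as drawn: H1-N4 is the new bond on the product side, and H1-C1 is lost. C1 holds three hydrogens on the left and two on the right. C2-N4 drops to a single bond, and C9-C7 drops to a single bond as well. C7-C2 rises to a double bond, and C1-C9 rises to a double bond.

Geometries, harmonic frequencies and energies are all computed at B3LYP-D3(BJ)/def2-SVP in the gas phase; in this class one molecule becomes another; a reaction energy here is the product side's energy less the reactant side's, taken between the reactant and the product, each at its lowest located minimum; 298.15 K, every species an ideal gas at 1 atm; the entropy term means minus the temperature times the entropy of the product side less that of the reactant side, so lost entropy shows as a plus.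

This step has an electronic reaction energy of 3.1 kcal/mol; in free energy it stands at 3.6 kcal/mol: a correction of +0.5 kcal/mol.

+0.1 kcal/mol is the entropy term by itself: with the count of molecules unchanged, translation carries over and rotation nearly so; zero-point energy and thermal enthalpy make up the other +0.4 kcal/mol of the correction.

Over 17,607 computed steps of every class in which one molecule becomes another (up to 26 non-hydrogen atoms), +0.1 kcal/mol is the median correction, and from -1.6 kcal/mol to +3.1 kcal/mol lie four in five; so the rule by the count of molecules reads, for a step of no known class: its electronic reaction energy unchanged, with 3.0 kcal/mol as the margin.

Narrowed to this class (193 counted steps) the median correction is +1.1 kcal/mol and four in five fall between +0.3 kcal/mol and +1.9 kcal/mol; this step lies inside that range.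

With the class known, add 1.1 kcal/mol to a further step's electronic reaction energy to get the one in free energy, with a margin of 0.8 kcal/mol, and at least four in five of the counted corrections lie that near the median; both margins are on the correction between the two kinds of energy, neither on the level's own error; a class whose margin is over half of its median (0.8 kcal/mol on 1.1 kcal/mol) settles the correction's sign in four cases of five and leaves its size between +0.3 kcal/mol and +1.9 kcal/mol: the sign carries over, the amount does not.

On this step the rule by the count of molecules adds nothing: 3.1 kcal/mol against 3.6 kcal/mol computed, 0.5 kcal/mol apart, inside the count's margin of 3.0 kcal/mol.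

The class's rule yields 3.1 kcal/mol plus 1.1 kcal/mol, that is 4.2 kcal/mol, and leaves 0.6 kcal/mol to the computed 3.6 kcal/mol: inside the class's margin of 0.8 kcal/mol; on this step the rule by the count of molecules is the closer of the two.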